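The groups at the reacting atoms stand in the drawing itself: `CC(=O)[N-:7]/[N+:5](C)=[N:6]/C.Br[C:1]#[CH:9]>>CC(=O)[N:7]1[N:5](C)[N:6](C)[CH:9]=[C:1]1Br`. The step drawn here, read from left to right, is a 1,3-dipolar cycloaddition of an azimine to an alkyne. In the azimine `CC(=O)[N-:7]/[N+:5](C)=[N:6]/C` the three nitrogens form a chain, N7, N5, N6. The terminal N7 carries the formal negative charge and an acetyl group, whose carbonyl carbon is bonded directly to it. The central N5 carries the formal positive charge and a methyl group, and it is double-bonded to N6, the other terminal nitrogen, which bears a second methyl group. In the alkyne `Br[C:1]#[CH:9]`, C1 bears the bromine atom and C9 bears a hydrogen atom. Two bonds form in the step, N6-C9 and N7-C1, each joining a terminal nitrogen of the chain to one alkyne carbon. N6-N5 drops to a single bond. C9-C1, drawn triple in the alkyne, is drawn double in the product `CC(=O)[N:7]1[N:5](C)[N:6](C)[CH:9]=[C:1]1Br`, which carries no formal charges. This product is a ring of five atoms, in which the three nitrogens stand in a row and the two carbons are neighbours. One level serves throughout, B3LYP-D3(BJ)/def2-SVP, and the energies are electronic; the geometries are those optimised in the gas phase, and a solvent model enters by single-point energies on them; the zero of every barrier is the separated molecules. From the gas phase to a conductor-like polarizable continuum model of toluene this step's barrier goes from 6.6 kcal/mol to 8.0 kcal/mol: a change of +1.4 kcal/mol. Looking at all 406 counted steps of this class, this change of medium moves the barrier by +2.0 kcal/mol in the median; +0.8 kcal/mol to +3.3 kcal/mol covers eight of ten steps; this step is one of the counted; it lies within that span. If a further step of this class is in question, the barrier in the gas phase plus 2.0 kcal/mol serves as the estimate of the one in the conductor-like model of toluene, plus or minus 1.3 kcal/mol, the span's greatest distance from the median; the margin speaks of the shift alone and leaves open whether the continuum model is right; the margin of this class is larger than half of its median shift (1.3 kcal/mol against 2.0 kcal/mol): in eight of ten counted steps the barrier shifts the same way, by +0.8 kcal/mol at one end and +3.3 kcal/mol at the other. On the present step 6.6 kcal/mol plus 2.0 kcal/mol comes out at 8.6 kcal/mol; the calculation in the conductor-like model of toluene gives 8.0 kcal/mol, and that leaves 0.6 kcal/mol, inside the margin; had nothing been added, 1.4 kcal/mol would lie between the two.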